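Question: in the reaction `COC[C:3]1=[CH:6][C:8](=O)[C@H:5]1F>>COC/[C:3]([CH:6]=[C:8]=O)=[CH:5]/F`, which bonds change between the labelled atoms, what does each of those atoms bear, and what barrier does the calculation give for this step?

The step drawn here, read from left to right, is an electrocyclic ring opening of a cyclobutenone to a vinylketene.

One bond has to be broken, C8-C5, and none has to be made between atoms that were unbonded; the other three changes are changes of order along the chain of C8, C6, C3 and C5. C8-C6 rises to a double bond, C3-C5 rises to a double bond, and C6-C3 drops to a single bond.

The reactant `COC[C:3]1=[CH:6][C:8](=O)[C@H:5]1F` is a four-membered carbocycle whose ring runs from C3 through C6, C8 and C5 back to C3, with its one ring double bond between C3 and C6. C8 is the carbonyl carbon, and its oxygen stands outside the ring. C5 is the saturated ring carbon: it bears fluorine and hydrogen, and it is a stereocentre, drawn with a defined configuration. The bond to be broken therefore joins the carbonyl carbon to the carbon that bears the fluorine. C3 bears the methoxymethyl group through its methylene carbon, and C6 bears one hydrogen. The methoxy oxygen stands two bonds from C3, and none of its bonds is among those that change.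

The product `COC/[C:3]([CH:6]=[C:8]=O)=[CH:5]/F` is an open chain with two new units. One is the ketene, with C8 doubly bonded to both C6 and its oxygen. The other is the fluoroalkene C3-C5, in which C5 is now a trigonal carbon, drawn with its fluorine trans to the methoxymethyl group.

Both barriers are electronic energies in the gas phase, counted from the reactant at its lowest located minimum, on geometries from B3LYP-D3(BJ)/def2-SVP.

At B3LYP-D3(BJ)/def2-SVP this step's barrier is 33.5 kcal/mol, at B3LYP-D3(BJ)/def2-TZVP 32.1 kcal/mol: a move by -1.4 kcal/mol.

Among the 578 steps of its class computed alike the median move is -1.3 kcal/mol; between -2.1 kcal/mol and -0.7 kcal/mol lie eight of ten: this step lies inside that span.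

In eight of ten or more of these steps the class's median, added to the barrier at B3LYP-D3(BJ)/def2-SVP, gave the barrier at B3LYP-D3(BJ)/def2-TZVP to within 0.8 kcal/mol: on a next step of the class computed alike allow for that much.

For this step too the sum came within the allowance: 32.2 kcal/mol, 0.1 kcal/mol from its barrier at B3LYP-D3(BJ)/def2-TZVP.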